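The question is how high the barrier is and what the transition state looks like for the step `C[CH:4]([NH2:2])[CH2:1][C:3]#N>>C[CH:4]=[CH2:1].N#[C:3][NH2:2]`. Seeing the structures the forecaster pictured the amino nitrogen N2 swinging toward the nitrile carbon C3 with C1-C3 and C4-N2 letting go in the same step. In the reactant N2 stands on C4, which also bears a methyl group, and the cyano carbon C3 stands on C1, which is joined to C4. N2-C3 forms, C1-C3 breaks and C4-N2 breaks, and C4-C1 rises to a double bond. The four atoms N2, C3, C1 and C4 make up the ring of the transition state. No hydrogen changes its partner in the drawn reaction.

The forecaster reasoned that four-center steps of this kind would be poorly aligned for a concerted path. It reasoned that two features should soften the cost. The forecaster judged the nitrile carbon electrophilic enough for the nitrogen lone pair to begin bonding to C3 before C1-C3 had broken much. The transition state should then carry partial zwitterionic character. The methyl group on C4 should help as C4-N2 stretches, since losing an amine from a secondary carbon was thought to be easier than from a primary one. Still the forecaster argued that two strong single bonds would have to break in a four-atom array while only one new sigma bond and one pi bond would pay for them. From this balance it inferred a figure for the barrier. For the geometry the forecaster reasoned that C1-C3 should be well stretched, since C1 would have to become olefinic. It reasoned that C4-N2 should be stretched somewhat less, because N2 would stay partly anchored while it formed the new bond to C3. The forecaster concluded that both partial bonds should stand roughly midway between their reactant and product values, which would put the transition state in the center of the path.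

Now to the calculation, where barriers are counted from the minimum at the reactant end of the path; unless something else is named they are given in electronic energy, in the gas phase, at ωB97M-V/def2-TZVP//B3LYP-D3(BJ)/def2-SVP. How high is the step? The reaction as a whole comes with a reaction energy of 21.5 kcal/mol in electronic energy between the minima at the two ends of the path at ωB97M-V/def2-TZVP//B3LYP-D3(BJ)/def2-SVP in the gas phase. The climb itself comes out as an 82.6 kcal/mol barrier in electronic energy above the minimum at the reactant end of the path at ωB97M-V/def2-TZVP//B3LYP-D3(BJ)/def2-SVP in the gas phase. The blind forecast of 60.0 kcal/mol for the barrier in electronic energy above the minimum at the reactant end of the path at ωB97M-V/def2-TZVP//B3LYP-D3(BJ)/def2-SVP in the gas phase came out 22.6 kcal/mol too low.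

How far have the two breaking bonds stretched? The carbon-carbon bond to the cyano group opens with C1-C3 measuring 1.46 Å at the reactant end of the path and reaches C1-C3 measuring 1.66 Å at the transition state. The forecast of 2.10 Å for C1-C3 came out 0.44 Å too long. The carbon-nitrogen bond on the other side of the ring opens with C4-N2 measuring 1.46 Å at the reactant end of the path and reaches C4-N2 measuring 2.06 Å at the transition state. The forecast of 1.90 Å for C4-N2 came out 0.16 Å too short. The new bond to the nitrile carbon arrives with N2-C3 measuring 1.50 Å and settles at N2-C3 measuring 1.34 Å at the product end of the path.

What of the bond orders? For this question, the bond orders are of Wiberg's kind, in the IAO basis and the charges are IAO charges, at B3LYP-D3(BJ)/def2-SVP. The optimised structure of the transition state has N2-C3 with a bond order of 0.86 at the transition state, C1-C3 with a bond order of 0.73 and C4-N2 with a bond order of 0.45. The carbon pair that ends doubly bonded shows C4-C1 with a bond order of 1.17. The bond order of C4-N2 at the transition state, 0.45, is smaller than that of C1-C3, 0.73. How far has each bond travelled? C1-C3 has made 31% of its change in bond order at the transition state and C4-N2 has made 57% of its change in bond order. N2-C3 has made 71% of its change in bond order. On average the three forming and breaking bonds stand at 53% of their change in bond order. As to where the transition state stands on the path, the blind forecast that the transition state would be central holds: the saddle point is central.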